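On seeing the two small acids, the forecaster pictured a single exchange through a ring of four reacting atoms, two carbons and two oxygens. The structures themselves fix the bookkeeping. Partner A is `[O:6]=[C:7](O)O`, which bears O6 and C7, and partner B is `N[C:8](=O)[OH:9]`, which bears C8 and O9. O6 is the doubly bonded oxygen on C7, and O9 is the hydroxyl oxygen on C8. In the product `N[C:8](=O)[O:6][C:7](O)(O)[OH:9]` the bond O6-C8 forms, the bond C7-O9 forms, and the bond C8-O9 breaks. C7 ends with four oxygen atoms around it, and C8 keeps its own doubly bonded oxygen and its amino group. No fragment is expelled.

The forecaster reasoned that a ring of four atoms would be a costly arrangement for a transition state. It reasoned that an oxygen lone pair would have to attack a carbon while a hydroxyl group is pushed off that same carbon, and that the orbitals involved would be poorly aligned. The forecaster thought that the amino group on C8 would feed electron density into the neighbouring carbonyl, so that C8 should be a reluctant target for O6. The hydroxyl groups on C7 were expected to help the developing four-coordinate carbon without relieving the cost of the ring. The forecaster judged that giving up a carbon-oxygen double bond for single bonds should make the step uphill. From all this the forecaster concluded that the barrier should be high.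

On the look of the transition state, the forecaster argued that an uphill step should have a saddle point resembling the product. The migrating oxygen O9 was expected to be already attached to C7, while its old bond to C8 should be appreciably stretched. The forecaster inferred that the forming bond to C7 would be the shorter of the two, and that both would lie in the range of partly made bonds.

The geometry of the saddle point comes next. The calculation places the four reacting atoms in the ring with 1.82 Å for C7-O9 and 1.60 Å for O6-C8 and 1.73 Å for C8-O9 at the transition state. The guess that C7-O9 would be shorter than C8-O9 does not hold. For reference, the calculation gives a C8-O9 distance of 1.34 Å at the reactant end of the path and a C7-O9 distance of 1.40 Å at the product end of the path. The motion across the saddle point has a single imaginary frequency of 577i cm-1. Within that mode, C7-O9 makes up 45% of the stretching of the three forming and breaking bonds in the imaginary mode, and C8-O9 makes up 36% of the stretching of the three forming and breaking bonds in the imaginary mode.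

How far have the bonds changed at that point? A convention is needed here: bond orders are Wiberg bond orders in the IAO basis and charges are IAO charges, at B3LYP-D3(BJ)/def2-SVP. The calculation gives a C7-O9 bond order of 0.41 at the transition state, an O6-C8 bond order of 0.61 and a C8-O9 bond order of 0.50. In terms of progress, on average the three forming and breaking bonds stand at 52% of their change in bond order. Along the whole route, along the path the bonds change in one stage. The charge flow between the two molecules is also given: partner A has given up 0.12 e of charge at the transition state.

The question of height remains. On the energies: unless something else is named, an energy here is an electronic energy at ωB97M-V/def2-TZVP on geometries from B3LYP-D3(BJ)/def2-SVP in the gas phase, and a barrier is counted from the separated molecules. The calculation gives a 54.1 kcal/mol barrier in electronic energy above the separated molecules at ωB97M-V/def2-TZVP//B3LYP-D3(BJ)/def2-SVP in the gas phase. A split of the climb into its parts is available at the level of the geometry, where the 22.8 kcal/mol of electronic energy to distort partner A, the 56.4 kcal/mol of electronic energy to distort partner B and the electronic interaction energy of -27.7 kcal/mol between them add up to the barrier of 51.5 kcal/mol in electronic energy above the separated molecules at B3LYP-D3(BJ)/def2-SVP in the gas phase.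

The guesses can now be taken one at a time. On the height: the blind forecast of 42.0 kcal/mol for the barrier in electronic energy above the separated molecules at ωB97M-V/def2-TZVP//B3LYP-D3(BJ)/def2-SVP in the gas phase came out 12.1 kcal/mol too low. On the place of the saddle point along the path: the blind forecast that the transition state would be late does not hold: the transition state is central. On the forming bond to the migrating oxygen: the blind forecast of 1.80 Å for C7-O9 at the transition state came out 0.02 Å too short, which counts as a hit. On the bond that the migrating oxygen leaves: the forecast of 1.85 Å for C8-O9 came out 0.12 Å too long, which counts as a hit.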